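In the reaction as drawn, `CC(=O)[N-:4]/[N+:1](C)=[N:8]/C(F)(F)F.C[C:3]#[CH:6]>>CC(=O)[N:4]1[N:1](C)[N:8](C(F)(F)F)[CH:6]=[C:3]1C`, an acetyl group sits on N4, a trifluoromethyl group on N8, a methyl group on N1, a methyl group on C3 and a hydrogen on C6. As drawn, from left to right, this step is a 1,3-dipolar cycloaddition of an azimine to an alkyne. One molecule is a chain of three nitrogens: N4 at one end has the formal negative charge, N1 in the middle has the formal positive charge, and N8 at the other end is joined to N1 by a double bond. The other molecule is propyne, with C6 as its terminal carbon and C3 as its internal carbon, joined by a triple bond. Two bonds form: N8-C6 and N4-C3. N8-N1 drops to a single bond. C6-C3 is a double bond in the product. The ring of the product has five members, three neighbouring nitrogens and two carbons, and no atom in it bears a formal charge. Each barrier stands above the separated molecules; nothing was optimised in a solvent model: the gas-phase geometries are kept, and the energy in such a model is computed on them as they are; all barriers rest on electronic energies from B3LYP-D3(BJ)/def2-SVP. This step has a barrier of 7.3 kcal/mol in the gas phase and one of 11.2 kcal/mol in a conductor-like polarizable continuum model of acetonitrile, and the shift is +3.9 kcal/mol. Across the 406 steps counted in this class, the shift of the barrier has +3.6 kcal/mol as its median and +1.4 kcal/mol to +5.9 kcal/mol as the span of eight in ten; this step is one of the counted; it lies within that span. If a further step of this class is in question, the barrier in the gas phase plus 3.6 kcal/mol serves as the estimate of the one in the conductor-like model of acetonitrile, the margin being 2.3 kcal/mol (so far does the span reach from its median); the margin speaks of the shift alone and leaves open whether the continuum model is right; the margin of this class is larger than half of its median shift (2.3 kcal/mol against 3.6 kcal/mol): in eight of ten counted steps the barrier shifts the same way, by +1.4 kcal/mol at one end and +5.9 kcal/mol at the other. For the step at hand, 7.3 kcal/mol plus 3.6 kcal/mol gives 10.9 kcal/mol, and the calculation in the conductor-like model of acetonitrile has 11.2 kcal/mol, and that leaves 0.3 kcal/mol, inside the margin; the barrier in the gas phase, left as it is, lies 3.9 kcal/mol from the value computed in the conductor-like model of acetonitrile.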